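`C[C:2](=[O:10])[CH:1]=[C:9]=[O:8].CS[C:4]#[CH:7]`

On seeing the two structures, the forecaster thought of a cycloaddition in which one molecule lends four atoms and the other lends two. The four-atom unit would run from O10 through C2 and C1 to C9, and the alkyne carbons C4 and C7 would complete the ring. As drawn, the reaction is `C[C:2](=[O:10])[CH:1]=[C:9]=[O:8].CS[C:4]#[CH:7]>>CS[c:4]1[o:10][c:2](C)[cH:1][c:9](=[O:8])[cH:7]1`, and the product `CS[c:4]1[cH:7][c:9](=[O:8])[cH:1][c:2](C)[o:10]1` holds a six-membered ring with one oxygen atom in it. To fix the names, partner A is `C[C:2](=[O:10])[CH:1]=[C:9]=[O:8]`, which bears C1, C2, O8, C9 and O10, and partner B is `[CH:7]#[C:4]SC`, which bears C4 and C7.

The forecaster reasoned that C9 should be the electrophilic end of the four-atom unit, since it was pictured as flanked by two cumulated double bonds and bonded to its own oxygen. O10 was expected to be the nucleophilic end. On the alkyne, the forecaster argued that the sulfur lone pair would push electron density onto C7 and that C4 could then carry positive charge next to sulfur. From this pairing the forecaster inferred that C7 would attack C9 and that O10 would close onto C4 only afterwards. The carbon-carbon contact at the saddle point was therefore expected to be the shorter of the two, while the oxygen-carbon contact should still be long. The forecaster judged that the polarities of the two molecules were well suited to each other and that the ketene would be reactive from the start, so the climb from the complex should stay within easy reach. It reasoned further that the saddle point would lie early on the way to the ring, since only one of the two new bonds should have developed there and the ring should still be unlike its final shape.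

The geometry comes before the energies. In the optimised saddle point the carbon-carbon contact appears as C9-C7 at 2.01 Å at the transition state. The forecast of 2.10 Å for C9-C7 is 0.09 Å longer than the calculated value and counts as a hit. The other ring-closing contact is found as O10-C4 at 2.79 Å. For this oxygen-carbon distance, the forecast of 2.70 Å for O10-C4 is 0.09 Å shorter than the calculated value and counts as a hit. For scale, the finished ring has C9-C7 at 1.47 Å at the product end of the path and O10-C4 at 1.35 Å.

How far the bonding itself has come is a separate question, and it needs a convention: the bond orders are of Wiberg's kind, in the IAO basis and the charges are IAO charges, at B3LYP-D3(BJ)/def2-SVP. By that count, the bond order of O10-C4 at the transition state, 0.01, is smaller than that of C9-C7, 0.36. Expressed as progress, C9-C7 has made 33% of its change in bond order at the transition state, and O10-C4 has made 1% of its change in bond order. Over both contacts, the two forming bonds have made 17% of their change in bond order on average. The motion across the saddle point has a single imaginary frequency of 297i cm-1, and of the stretching of the two forming bonds in the imaginary mode, C9-C7 makes up 99%. Regarding the course of the whole path, the path runs in two stages through a single transition state, with no minimum between them. Where the saddle point lies on it is answered in one clause: the blind forecast that the transition state would be early holds: the saddle point is early.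

Charge moves between the molecules at this point: partner B has given up 0.28 e of charge at the transition state. The frontier orbitals can be set beside that, since the gap from the HOMO of partner B to the LUMO of partner A at B3LYP-D3(BJ)/def2-SVP, 4.5 eV, is smaller than the gap from the HOMO of partner A to the LUMO of partner B at B3LYP-D3(BJ)/def2-SVP, 6.9 eV.

What remains is the height of the climb. The convention for the energies is this: the level is PBE0-D3(BJ)/def2-SVP//B3LYP-D3(BJ)/def2-SVP in the gas phase and the energies are given in electronic energy, unless something else is named; a barrier is counted from the complex of the two partners. A decomposition is available from the separated molecules, where the 18.6 kcal/mol of electronic energy to distort partner A, the 5.2 kcal/mol of electronic energy to distort partner B and the electronic interaction energy of -18.4 kcal/mol between them add up to the barrier of 5.4 kcal/mol in electronic energy above the separated molecules at B3LYP-D3(BJ)/def2-SVP in the gas phase. The ring closure as a whole comes with a -65.0 kcal/mol reaction energy in electronic energy between the minima at the two ends of the path at PBE0-D3(BJ)/def2-SVP//B3LYP-D3(BJ)/def2-SVP in the gas phase. Counted from the complex, the calculation gives a barrier of 11.3 kcal/mol in electronic energy above the complex of the two partners at PBE0-D3(BJ)/def2-SVP//B3LYP-D3(BJ)/def2-SVP in the gas phase. Against that figure, the blind forecast of 17.0 kcal/mol for the barrier in electronic energy above the complex of the two partners at PBE0-D3(BJ)/def2-SVP//B3LYP-D3(BJ)/def2-SVP in the gas phase lies 5.7 kcal/mol over the calculated value. On the same geometries the more reliable ωB97M-V/def2-TZVP puts this step's reaction energy about 14 kcal/mol higher than PBE0-D3(BJ)/def2-SVP does, which would make it about -51 kcal/mol. ωB97M-V/def2-TZVP also gives this step a barrier of 17.9 kcal/mol above the complex of the two partners.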